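Start at the reactant end of the path, with every bond still as drawn. The starting material is `[H]/N=C(/C)C(=C=C)N=C`, and with labels on the reacting atoms it is `[H]/N=C(/C)[C:2](=[C:6]=C)[N:8]=[CH2:4]`. C2 is the hub of the molecule. It carries three things: an imine carbon that bears a methyl group and an N-H, the allene carbon C6 through a double bond, and the nitrogen N8 through a single bond. N8 is in turn double-bonded to the methylene carbon C4. C6 holds a second double bond to a terminal methylene group. So the chain C4, N8, C2, C6 is a run of four atoms with a double bond at each end and a single bond in the middle.

The product is `[H]/N=C(/C)[C:2]1=[N:8][CH2:4][C:6]1=C`. Here the two ends of that chain are joined, so a ring of four atoms has closed. C4-C6 forms as a new single bond. C2-C6 drops to a single bond. C2-N8 rises to a double bond. C4-N8 drops to a single bond. The terminal methylene on C6 stays doubly bonded and ends up outside the ring, and the methyl imine on C2 is carried through untouched. The reacting atoms at the transition state make up that same ring of four.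

What is open? How high is the climb to close such a small ring? Where on the way does the top lie? How close have C4 and C6 come at each point, and how much bond is there between them? Does the change pass through any resting place?

Two conventions are needed to follow the path. For the bonding, bond orders are Wiberg bond orders in the IAO basis. For the energies, the level is B3LYP-D3(BJ)/def2-SVP in the gas phase and the energies are given in electronic energy, unless something else is named; a barrier is counted from the minimum at the reactant end of the path.

The thing to watch near the start is the gap between the two carbon ends of the chain. The calculation finds that 4% into the stretch of the path in which the bonds change, the electronic energy at B3LYP-D3(BJ)/def2-SVP in the gas phase stands at 12.5 kcal/mol above the minimum at the reactant end of the path; C4-C6 is 2.46 Å long (bond order 0.13).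

The next thing to look for is the top of the hill and what the C4-C6 contact looks like there. According to the calculation, the transition state lies at 50% of the stretch of the path in which the bonds change. At that place, 50% into the stretch of the path in which the bonds change, the electronic energy at B3LYP-D3(BJ)/def2-SVP in the gas phase stands at 30.5 kcal/mol above the minimum at the reactant end of the path; C4-C6 is 2.11 Å long (bond order 0.53). As for the new bond itself, C4-C6 reaches half of its change at 50% of the stretch of the path in which the bonds change. In terms of progress, judged by how far the bond changes have come, the transition state is central.

The height of the hill can now be given as a barrier. The calculation gives a 30.5 kcal/mol barrier in electronic energy above the minimum at the reactant end of the path at B3LYP-D3(BJ)/def2-SVP in the gas phase. A second method applied to the same geometries gives a 30.4 kcal/mol barrier in electronic energy above the minimum at the reactant end of the path at ωB97M-V/def2-TZVP//B3LYP-D3(BJ)/def2-SVP in the gas phase.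

On the question of a resting place, the path has a single stage.

What is left is the far side, where the ring is drawn as closed and the question is what C4-C6 has become. The calculation finds that 99% into the stretch of the path in which the bonds change, the electronic energy at B3LYP-D3(BJ)/def2-SVP in the gas phase stands at 3.9 kcal/mol above the minimum at the reactant end of the path; C4-C6 is 1.69 Å long (bond order 0.94).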